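I start with what the drawing shows. The reactant is `FC(F)(F)[C:7]1=[CH:3][CH2:9][N:4]=[N:8][CH2:1]1`, a six-membered ring. C7 carries the trifluoromethyl group. C7 is double-bonded to C3. On one side of that double bond sits the methylene C1, on the other the methylene C9. C1 is bonded to N8. C9 is bonded to N4. N4 and N8 are double-bonded to each other and close the ring.

Now the products: `FC(F)(F)[C:7]([CH:3]=[CH2:9])=[CH2:1]` and `[N:4]#[N:8]`. I read off what has to happen. C9-N4 breaks. C1-N8 breaks. C9-C3 rises to a double bond, and C7-C1 rises to a double bond. C3-C7 drops to a single bond. N4-N8 rises to a triple bond, and the two nitrogen atoms leave as one molecule. The trifluoromethyl group stays on C7, now an inner carbon of the open chain.

What would one expect from the structures alone? The forecaster reasoned that the leaving nitrogen molecule is very stable, so the step should release much energy. It reasoned that this should push the transition state toward the reactant side, an early one. The forecaster pictured both ring bonds lengthening in one event, so the path should run in one stage. The forecaster argued that the ring differs on its two sides only by the trifluoromethyl group, which it thought to pull electrons from the neighbouring C1. It inferred that C1-N8 should be weakened and would change before C9-N4. For the height, the forecaster judged that parting two ring bonds should still cost energy, and it thought the trifluoromethyl group should take something off that cost.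

Now I walk the path. Two conventions come before anything else. On energies, barriers are counted from the minimum at the reactant end of the path; unless something else is named they are given in electronic energy, in the gas phase, at B3LYP-D3(BJ)/def2-SVP. On bonds, by bond order is meant the Wiberg bond order in the IAO basis, by charge the IAO charge.

I look at the two carbon-nitrogen bonds near the start of the stretch. In the calculation, at 4% of the stretch of the path in which the bonds change the electronic energy at B3LYP-D3(BJ)/def2-SVP in the gas phase is 3.2 kcal/mol above the minimum at the reactant end of the path, with C9-N4 at 1.61 Å (bond order 0.86), C1-N8 at 1.58 Å (0.88).

Next question: where is the top? Computed, the transition state comes at 29% of the stretch of the path in which the bonds change. The climb to it comes out as a 9.8 kcal/mol barrier in electronic energy above the minimum at the reactant end of the path at B3LYP-D3(BJ)/def2-SVP in the gas phase. A single-point energy on the same geometry gives a 12.7 kcal/mol barrier in electronic energy above the minimum at the reactant end of the path at ωB97M-V/def2-TZVP//B3LYP-D3(BJ)/def2-SVP in the gas phase. As to that height, the blind forecast of 30.0 kcal/mol for the barrier in electronic energy above the minimum at the reactant end of the path at B3LYP-D3(BJ)/def2-SVP in the gas phase lies 20.2 kcal/mol over the calculated value. The blind forecast that the transition state would be early holds: judged by how far the bond changes have come, the transition state is early.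

I move on past the top and look at the same two bonds again. What is left of them there? The optimised path shows that at 49% of the stretch of the path in which the bonds change the electronic energy at B3LYP-D3(BJ)/def2-SVP in the gas phase is 3.8 kcal/mol above the minimum at the reactant end of the path, with C9-N4 at 2.08 Å (bond order 0.29), C1-N8 at 2.01 Å (0.32).

Which of the two bonds goes when? I place the two marks side by side: C9-N4 is half changed at 34% of the stretch of the path in which the bonds change, and C1-N8 is half changed at 37% of that stretch. Concerning the sequence, the blind forecast that C1-N8 would change before C9-N4 along the path stays open: the calculation does not settle it.

One question remains, how the path is shaped from end to end. On that, the forecast that the path would run in one stage holds: the path runs in one stage.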